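I start with what is drawn. The reactant is `[H]/N=[C:6](\C)[CH2:5]C[C:4](O)=[O:8]`. C6 is the imine carbon. It carries the nitrogen, a methyl group and the chain carbon C5. C5 is a methylene. One further methylene links it to C4. C4 is the carboxyl carbon, bearing a hydroxyl group and the doubly bonded O8.

The product is `[H]/N=[C:6](\C)[O:8][C:4]1(O)C[CH2:5]1`. I compare atom by atom. C6 keeps its nitrogen and its methyl group, and O8 now sits where C5 was. C4 keeps its hydroxyl group and now stands in a ring of three carbons with C5 and the other methylene. So C6-O8 forms. C5-C4 forms. C5-C6 breaks. C4-O8 drops to a single bond. The four reacting atoms, C4, C5, C6 and O8, make a ring of four atoms at the transition state.

What would one expect from the drawing alone? The forecaster reasoned that the oxygen would add to the imine carbon at the outset. It reasoned that the chain carbon would then be expelled from that carbon. The closure of the small ring was expected to be the hardest event, and the forecaster thought it would trail behind the cleavage. The forecaster pictured such staggered changes as two stages over one saddle. It reasoned that the transition state should be late, since the ring closure would complete the crossing. The forecaster argued that the cost would be large, since a carbon-carbon bond and a carbonyl double bond would be given up with no acid or base to help.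

Now I walk the path. Two conventions before any number. For the bonds, bond orders are Wiberg bond orders in the IAO basis. For the energies, unless something else is named, an energy here is an electronic energy at B3LYP-D3(BJ)/def2-SVP in the gas phase, and a barrier is counted from the minimum at the reactant end of the path.

I stop at a point on the reactant side and look at all three bonds that form or break. 27% into the stretch of the path in which the bonds change, the electronic energy at B3LYP-D3(BJ)/def2-SVP in the gas phase stands at 77.4 kcal/mol above the minimum at the reactant end of the path; C5-C4 is 2.26 Å long (bond order 0.03), C6-O8 is 1.75 Å long (0.36), C5-C6 is 1.92 Å long (0.74).

Next I want the top. Where is it? The transition state comes at 53% of the stretch of the path in which the bonds change. On its position: the blind forecast that the transition state would be late does not hold: judged by how far the bond changes have come, the transition state is central.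

How high is the top? The climb along this path comes out as a barrier of 96.1 kcal/mol in electronic energy above the minimum at the reactant end of the path at B3LYP-D3(BJ)/def2-SVP in the gas phase. A single-point energy on the same geometries yields a barrier of 98.7 kcal/mol in electronic energy above the minimum at the reactant end of the path at ωB97M-V/def2-TZVP//B3LYP-D3(BJ)/def2-SVP in the gas phase. As for the height, the blind forecast of 62.0 kcal/mol for the barrier in electronic energy above the minimum at the reactant end of the path at B3LYP-D3(BJ)/def2-SVP in the gas phase lies 34.1 kcal/mol under the calculated value.

Then the sequence of the two bonds at C5. I take the cleavage. C5-C6 is half changed at 42% of the stretch of the path in which the bonds change. I take the ring closure. C5-C4 is half changed at 65% of that stretch. The blind forecast that C5-C6 would change before C5-C4 along the path holds: along the path C5-C6 changes before C5-C4.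

What of the new bond to oxygen against the ring closure? Along the path C5-C4 lags behind C6-O8.

Does the path pause anywhere between these events? The blind forecast that the path would run in two stages does not hold: the path has a single stage.

One stop is left, at the product end. I look at the three-membered ring bond, at the bond from C6 to oxygen, and at the distance between the two carbons that have parted. 99% into the stretch of the path in which the bonds change, the electronic energy at B3LYP-D3(BJ)/def2-SVP in the gas phase stands at 58.3 kcal/mol above the minimum at the reactant end of the path; C5-C4 is 1.61 Å long (bond order 0.90), C6-O8 is 1.37 Å long (0.97), C5-C6 is 2.64 Å long (0.00).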